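The forecaster could see the drawn structures of both sides and which bonds change, but it could see no number from the calculation. The reaction as drawn is `S(c1nc[n:8]c2n(ccc21)[C@H]1[C@H](O)[C@H](O)[C@H](O1)CO)C.[CH3:3][Br:1]>>c12c(ccn2[C@H]2[C@H](O)[C@@H]([C@@H](CO)O2)O)c(nc[n+:8]1[CH3:3])SC.[Br-:1]`. What happens here is an SN2 attack on an alkyl halide by the ring nitrogen of a pyridine-type heteroarene.

The substrate is a fused two-ring system: a six-membered ring with two nitrogens, joined to a five-membered ring whose nitrogen bears the sugar. N8 is one of the two nitrogens of the six-membered ring, and it carries no hydrogen. C3 is the methyl carbon of the bromomethane, bonded to Br1. N8-C3 forms and C3-Br1 breaks. On the left stand two neutral molecules; on the right stand a ring cation and bromide.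

The forecaster pictured a backside displacement at the methyl carbon. The forecaster reasoned that the growing separation of charge would raise the barrier and that the transition state would be late. It thought the second ring nitrogen would weaken N8 as a nucleophile. The forecaster expected the fused pyrrole ring and the methylthio group to give some electron density back. It expected the nearby sugar to get in the way of the attack. The forecaster reasoned that the sugar hydroxyl groups might reach toward the departing bromine and offset much of that cost. It expected the large ring system and long-range attraction between the partners to pull the barrier down as well. For the geometry, the forecaster expected C3-Br1 to be stretched well beyond its normal length. It expected N8-C3 to be fairly short but clearly longer than the finished bond.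

The origin of geometries and energies is OrbMol v2, a neural network potential. For the energies, counting starts at the separate molecules, with gas-phase electronic energy, except where stated. The step has to clear a barrier of 24.4 kcal/mol, and the blind forecast of 21.0 kcal/mol for the barrier came out 3.4 kcal/mol too low. The barrier belongs to one initial conformer.

Next comes the saddle point itself. The charges and the Wiberg bond orders stem from GFN2-xTB. Its three reacting atoms stand with N8-C3-Br1 at 167° at the transition state. The two changing bonds show an N8-C3 bond order of 0.32 in the transition state and a C3-Br1 bond order of 0.60. By these bond orders, the transition state lies earlier than the late one the forecaster expected.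

Now the distances. The new bond comes to N8-C3 at 1.48 Å at the end of the path. The other figure for it is N8-C3 at 2.02 Å in the transition structure, and the guess of 2.03 Å for N8-C3 turned out 0.01 Å too long. The bond to bromine measures C3-Br1 at 1.95 Å at the path's reactant end. It stands at C3-Br1 at 2.44 Å at the transition state, and the guess of 2.42 Å for C3-Br1 was 0.02 Å too short. The potential was built to copy ωB97M-V in def2-TZVPD.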